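Question: what does exchanging the trifluoromethyl group for a methoxy group do to the barrier and the transition state of `C[N+:5](=[CH2:4])[N-:2]C(=O)C(F)(F)F.c1coc([C:3]#[CH:7])n1>>C[N:5]1[CH2:4][CH:7]=[C:3](c2ncco2)[N:2]1C(=O)C(F)(F)F`?

Answer: in `C[N+:5](=[CH2:4])[N-:2]C(=O)C(F)(F)F` the anionic nitrogen N2 is bonded to a carbonyl carbon, and that carbon bears the trifluoromethyl group; in `COC(=O)[N-:2][N+:5](C)=[CH2:4]` the same carbon bears a methoxy group. The varied group sits on the atom next to N2, an atom that gains a bond, and it stands on neither reacting atom itself. The other end of the reacting chain is the methylene carbon C4, bonded to N5, which carries a methyl group. The partner `c1coc([C:3]#[CH:7])n1` has the terminal alkyne carbon C7 and the alkyne carbon C3, and C3 bears the oxazole ring. C4-C7 and N2-C3 form in the same step. The product `CN1CC=C(c2ncco2)N1C(=O)C(F)(F)F` holds a new five-membered ring.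

The forecaster reasoned that the trifluoromethyl member would pull the lone pair of N2 more heavily into its carbonyl and would leave N2 a weaker donor toward C3. It expected the delocalized dipole of that member to lose more energy on bending into the cycloaddition geometry. The methoxy member was thought to keep more electron density on N2 and to distort with less effort. The forecaster concluded that the methoxy member would have the lower barrier and estimated the gap between the two.

Here the level is ωB97M-V/def2-TZVP//B3LYP-D3(BJ)/def2-SVP in the gas phase, energies are told in electronic energy and a barrier is measured from the separated molecules, save where something else is named. On the direction of the effect, the blind forecast that the methoxy member would have the lower barrier holds: the barrier in electronic energy above the separated molecules at ωB97M-V/def2-TZVP//B3LYP-D3(BJ)/def2-SVP in the gas phase for the methoxy member, 4.3 kcal/mol, is lower than that for the trifluoromethyl member, 12.3 kcal/mol. The blind forecast of 2.5 kcal/mol for the gap by which the methoxy member would lie below the other, both barriers taken in electronic energy above the separated molecules at ωB97M-V/def2-TZVP//B3LYP-D3(BJ)/def2-SVP in the gas phase, came out 5.5 kcal/mol too small. In the calculation, the barrier in electronic energy above the separated molecules at ωB97M-V/def2-TZVP//B3LYP-D3(BJ)/def2-SVP in the gas phase of the trifluoromethyl member lies 8.0 kcal/mol above that of the methoxy member. The barrier in electronic energy above the separated molecules at B3LYP-D3(BJ)/def2-SVP in the gas phase for the trifluoromethyl member, 4.4 kcal/mol, is higher than that for the methoxy member, -1.5 kcal/mol.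

Now the transition states. The bond orders are of Wiberg's kind, in the IAO basis and the charges are IAO charges, at B3LYP-D3(BJ)/def2-SVP. The changed group stands on the carbonyl attached to N2. The bond to ask about next is N2-C3. N2-C3 at the transition state of the methoxy member, 2.47 Å, is shorter than that bond at the transition state of the trifluoromethyl member, 2.63 Å. At the methylene end, C4-C7 at the transition state of the trifluoromethyl member, 2.08 Å, is shorter than that bond at the transition state of the methoxy member, 2.19 Å. Within each member the two new bonds can be weighed against each other. At the transition state of the methoxy member, C4-C7 is further along than N2-C3, and C4-C7 is further along than N2-C3 at the transition state of the trifluoromethyl member. The transition state is early in both members.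

Charge on the reacting atoms comes next. On the methylene carbon, the charge on C4 at the transition state of the methoxy member, -0.16 e, is more negative than that at the transition state of the trifluoromethyl member, -0.13 e. The two members are about the same in the charge on N2 and the charge on C7, all at the transition state. At the end of the step, the reaction energy in electronic energy between the separate, relaxed molecules of the two sides at ωB97M-V/def2-TZVP//B3LYP-D3(BJ)/def2-SVP in the gas phase for the methoxy member, -68.3 kcal/mol, is lower than that for the trifluoromethyl member, -60.9 kcal/mol.

Does the N2-C3 distance at the transition state go along with the barrier here? In this pair the lower barrier in electronic energy above the separated molecules at ωB97M-V/def2-TZVP//B3LYP-D3(BJ)/def2-SVP in the gas phase goes with the shorter N2-C3 distance at the transition state.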